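`C[C:10]([CH3:5])=[C:7](C)[CH-:1][N+:9]#[C:6]C#N>>C[C:10](=[CH2:5])/[C:7](C)=[CH:1]\[N:9]=[CH:6]\C#N`

`C[C:6]#[N+:9][CH-:1][C:7](C)=[C:10](C)[CH3:5]>>C/[CH:6]=[N:9]/[CH:1]=[C:7](/C)[C:10](C)=[CH2:5]`

Read from left to right, both reactions drawn here are of one class: each is a [1,6] shift of hydrogen from a methyl group, cis to the dipole on the far carbon of the vinyl group, to the nitrile carbon of a C-vinyl nitrile ylide, giving a 2-azatriene.

One group separates the two drawings: the cyano member has a cyano group on C6, and the methyl member has a methyl group there. Everything else is the same, atom for atom. Each reactant is an open chain with a plus charge on N9 and a minus charge on C1. N9 is triply bonded to C6 and singly bonded to C1. C1 is joined to C7, and C7 is double-bonded to C10. C7 and C10 each carry a methyl group, and C10 carries a second one, C5, which holds the hydrogen H5 that shifts. In both members H5-C6 forms and H5-C5 breaks. In the same step C5-C10 rises to a double bond, C7-C1 rises to a double bond, C10-C7 drops to a single bond, and N9-C6 drops from a triple to a double bond. The changed group stands directly on an atom that gains a bond: C6, the carbon that receives H5. The products carry no formal charges. Each is an open chain running C5, C10, C7, C1, N9, C6, with the former H5 now on C6 beside the cyano group or the methyl group.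

The energies at both levels rest on the geometries optimised at B3LYP-D3(BJ)/def2-SVP; all barriers here are electronic energies in the gas phase; at 1.0 kcal/mol or less a gap counts as too close to call; both members' barriers are counted from the reactant at its lowest located minimum.

At B3LYP-D3(BJ)/def2-SVP, the cyano member has a barrier of 13.9 kcal/mol and the methyl member one of 12.5 kcal/mol; between the two lies a gap of 1.4 kcal/mol, the methyl member being the lower.

The barriers at ωB97M-V/def2-TZVP are 16.6 kcal/mol for the cyano member and 15.1 kcal/mol for the methyl member: the methyl member has the lower barrier, by 1.5 kcal/mol.

With the change of level the cyano member's barrier moves by +2.7 kcal/mol and the methyl member's by +2.6 kcal/mol; taken as the methyl member's barrier less the cyano member's, the gap is -1.4 kcal/mol at B3LYP-D3(BJ)/def2-SVP and -1.5 kcal/mol at ωB97M-V/def2-TZVP, a move of 0.1 kcal/mol.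

Among 123 counted pairs that 113 reactions of the class form, a barrier's move has a median size of 2.9 kcal/mol, a gap's move one of 0.4 kcal/mol, and eight of ten gaps move by no more than 0.7 kcal/mol; 40 of the pairs have a gap that is called at B3LYP-D3(BJ)/def2-SVP: at ωB97M-V/def2-TZVP the order is kept in 31 of these, turned round in none and too close to call in 9; the class's count takes in this pair too.

Should a further pair of this class come up, carry the gap over from B3LYP-D3(BJ)/def2-SVP to ωB97M-V/def2-TZVP unchanged and allow 0.7 kcal/mol, which covers eight cases of ten; against a gap's 0.4 kcal/mol, a barrier's own median move is 2.9 kcal/mol: twice as much or more; these numbers leave aside how near either level comes to the truth.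

For this pair the gap's move is 0.1 kcal/mol: within the 0.7 kcal/mol that covers eight cases of ten; the pair's order holds: the methyl member has the lower barrier at B3LYP-D3(BJ)/def2-SVP and at ωB97M-V/def2-TZVP.

How often such an estimate holds was counted on some computed cases of the class; for further cases it may hold less often.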